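A: The forecaster saw the structures and the list of bonds that change, and it saw no computed number. The step as drawn is `O=C(C(F)(F)F)[C@:3]1(C(F)(F)F)[CH2:8][C:4](=O)[O:5]1>>O=[C:4]=[O:5].O=C(C(F)(F)F)[C:3](C(F)(F)F)=[CH2:8]`.
B: What does the drawing hold?
A: A four-membered ring with one oxygen in it. Its atoms are C3, C8, C4 and O5. C3 also bears a trifluoromethyl group and a trifluoroacetyl group, and C4 is the carbonyl carbon of the lactone.
A: As drawn, from left to right, this step is a loss of carbon dioxide from a beta-lactone ([2+2] cycloreversion to an alkene).
B: Which bonds are involved?
A: C3-O5 and C8-C4 break, while C8-C3 rises to a double bond and O5-C4 rises to a double bond.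
B: What did the forecaster make of those two breaking bonds?
A: The forecaster reasoned that C3-O5, as the weaker and more polar of the two, would stretch furthest. It expected C8-C4 to stretch somewhat less.
B: And the groups on C3?
A: The forecaster judged both groups strongly electron-withdrawing and unable to donate into a growing positive center at C3. It reasoned that they would push the step toward a more balanced breaking of the two bonds and would raise the barrier relative to a lactone with donating groups. The forecaster concluded that the transition state should sit in a central position, and it fixed a figure for the barrier and for each of the two lengths.
B: Take the geometry next. What happens to C8-C4?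
A: The computed path has C8-C4 measuring 1.53 Å at the reactant end of the path, then C8-C4 measuring 1.83 Å at the transition state. The forecast of 1.85 Å for C8-C4 was 0.02 Å too long, which counts as a hit.
B: And C3-O5?
A: Here the calculation has C3-O5 measuring 1.45 Å at the reactant end of the path, then C3-O5 measuring 2.06 Å at the transition state. The forecast of 2.10 Å for C3-O5 was 0.04 Å too long, which counts as a hit.
B: What is the motion across the top of the path?
A: The calculation finds a single imaginary frequency of 934i cm-1. C8-C4 makes up 76% of the stretching of the two breaking bonds in the imaginary mode, and C3-O5 makes up 24% of the stretching of the two breaking bonds in the imaginary mode. The path has a single stage.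
B: How far have the bonds come?
A: Charges are IAO charges and bond orders are Wiberg bond orders in the IAO basis, at B3LYP-D3(BJ)/def2-SVP. The optimised structure has a bond order of 0.50 for C8-C4 at the transition state and a bond order of 0.24 for C3-O5. The other two links of the ring carry a bond order of 1.28 for C8-C3 and a bond order of 1.45 for O5-C4. C8-C4 has made 47% of its change in bond order, and C3-O5 has made 73% of its change in bond order. On average the two breaking bonds stand at 60% of their change in bond order. The blind forecast that the transition state would be central does not hold: this is a late transition state.
B: Now the energies. What does the whole step come to?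
A: Energies are given in free energy (low modes after Grimme, 1 M) at ωB97X-D/def2-TZVP//B3LYP-D3(BJ)/def2-SVP in the gas phase, unless something else is named, and a barrier is counted from the reactant at its lowest located minimum. The step comes with a -29.3 kcal/mol reaction energy in free energy (low modes after Grimme, 1 M) between the separate, relaxed molecules of the two sides at ωB97X-D/def2-TZVP//B3LYP-D3(BJ)/def2-SVP in the gas phase.
B: Does a continuum medium move the barrier?
A: Going from the gas phase to the SMD (solvation model based on density) continuum model of acetonitrile at B3LYP-D3(BJ)/def2-SVP, in electronic energy, raises the barrier, counted from the reactant at its lowest located minimum, by 1.4 kcal/mol. Going from the gas phase to the SMD (solvation model based on density) continuum model of toluene at B3LYP-D3(BJ)/def2-SVP, in electronic energy, moves the barrier, counted from the reactant at its lowest located minimum, by 0.6 kcal/mol, which counts as about the same.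
B: And across the levels of theory?
A: The barrier in free energy (low modes after Grimme, 1 M) above the reactant at its lowest located minimum in the gas phase, always with the saddle point and the minima on both sides as optimised at B3LYP-D3(BJ)/def2-SVP, comes to 40.0 kcal/mol at B3LYP-D3(BJ)/def2-SVP, 39.3 kcal/mol at B3LYP-D3(BJ)/6-31G(d), 45.3 kcal/mol at PBE0-D3(BJ)/def2-SVP, 46.1 kcal/mol at ωB97X-D/6-311+G(d,p) and 46.2 kcal/mol at ωB97X-D/def2-TZVP. The blind forecast of 42.0 kcal/mol for the barrier in free energy (low modes after Grimme, 1 M) above the reactant at its lowest located minimum at ωB97X-D/def2-TZVP//B3LYP-D3(BJ)/def2-SVP in the gas phase was 4.2 kcal/mol too low.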